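The forecaster's eye would go straight to the two-carbon bridge in our structures. We write the step on the board: `N#C[C:10]1=[C:7](C#N)[C@:1]2(c3ccc(F)cc3)[CH:8]=[CH:3][C@H:5]1[CH2:11][CH2:4]2>>N#C[c:10]1[c:7](C#N)[c:1](-c2ccc(F)cc2)[cH:8][cH:3][cH:5]1.[CH2:11]=[CH2:4]`.

The step drawn here, read from left to right, is a retro-Diels-Alder loss of an alkene from a bicyclooctadiene to an arene.

Let us read the drawing slowly. We walk round the ring through C1, C7, C10, C5, C3 and C8, with C1 and C5 as the bridgeheads. The bridge of C4 and C11 joins those two atoms. C1 carries the fluorophenyl group, and C7 and C10 each carry a cyano group. The bonds that break are C1-C4 and C5-C11.

The forecaster reasoned that both bonds should lengthen in one transition state. It thought that forming a benzene ring would supply a strong driving force, and that this should pull the barrier down. The forecaster also reasoned that two sigma bonds would have to stretch before that gain was felt, so a barrier should remain. The cyano groups were expected to draw electron density from the diene portion and lower the barrier a little. The forecaster argued that the fluorophenyl group should delocalize partial radical character at C1. It concluded that C1-C4 would be slightly longer than C5-C11 at the saddle point. The forecaster pictured a ring still short of planar there, and it concluded that the transition state would be central.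

Now we go to the calculation and begin with the lengths. The optimised structures have C1-C4 at 1.58 Å at the reactant end of the path and C1-C4 at 2.19 Å at the transition state.

The forecast of 2.25 Å for C1-C4 is 0.06 Å longer than the calculated value and counts as a hit.

On the side of C5, the optimised structures have C5-C11 at 1.57 Å at the reactant end of the path and C5-C11 at 2.02 Å at the transition state.

The forecast of 2.15 Å for C5-C11 is 0.13 Å longer than the calculated value and counts as a hit.

Setting the pair side by side, C5-C11 at the transition state, 2.02 Å, is shorter than C1-C4, 2.19 Å.

How far have the bonds come? For this question, by bond order is meant the Wiberg bond order in the IAO basis, by charge the IAO charge, at B3LYP-D3(BJ)/def2-SVP. The saddle point carries a C1-C4 bond order of 0.42 at the transition state and a C5-C11 bond order of 0.51. Around the ring we find a C1-C7 bond order of 1.15, a C7-C10 bond order of 1.48 and a C3-C8 bond order of 1.69. In the departing bridge there is a C11-C4 bond order of 1.41. Counted as progress, C1-C4 has made 55% of its change in bond order, and C5-C11 has made 46% of its change in bond order. The two breaking bonds have made 51% of their change in bond order on average.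

The blind forecast that the transition state would be central holds: this is a central transition state.

Along the path the bonds change in one stage.

That leaves the height of the climb. For the energies, barriers are counted from the reactant at its lowest located minimum; unless something else is named they are given in electronic energy with zero-point energy, in the gas phase, at ωB97M-V/def2-TZVP//B3LYP-D3(BJ)/def2-SVP.

What does the medium do? Going from the gas phase to the SMD (solvation model based on density) continuum model of toluene at B3LYP-D3(BJ)/def2-SVP, in electronic energy, moves the barrier, counted from the reactant at its lowest located minimum, by 0.1 kcal/mol, which counts as about the same. For the polar medium on our list, going from the gas phase to the SMD (solvation model based on density) continuum model of acetonitrile at B3LYP-D3(BJ)/def2-SVP, in electronic energy, moves the barrier, counted from the reactant at its lowest located minimum, by 0.5 kcal/mol, which counts as about the same.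

Now we compare the methods on the same structures. With the saddle point and the minima on both sides kept as optimised at B3LYP-D3(BJ)/def2-SVP, the barrier in electronic energy with zero-point energy above the reactant at its lowest located minimum in the gas phase comes to 25.5 kcal/mol at B3LYP-D3(BJ)/def2-SVP, 25.1 kcal/mol at B3LYP-D3(BJ)/6-31G(d), 23.0 kcal/mol at B3LYP-D3(BJ)/def2-TZVP, 31.6 kcal/mol at PBE0-D3(BJ)/def2-SVP and 32.3 kcal/mol at ωB97M-V/def2-TZVP.

The blind forecast of 37.0 kcal/mol for the barrier in electronic energy with zero-point energy above the reactant at its lowest located minimum at ωB97M-V/def2-TZVP//B3LYP-D3(BJ)/def2-SVP in the gas phase lies 4.7 kcal/mol over the calculated value.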